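The two partners are `[O:8]=[CH:2]O` and `[CH2:6]=[C:9](C)C`, and the product is `C[C:9]1(C)[CH2:6][O:8][C@H:2]1O`. In the first partner the carbonyl carbon C2 bears a hydroxyl group and a hydrogen and is doubly bonded to O8. In the second partner C9 bears two methyl groups, and its neighbour C6 is an unsubstituted methylene end. The labelled reaction is `O[CH:2]=[O:8].C[C:9](C)=[CH2:6]>>C[C:9]1(C)[C@H:2](O)[O:8][CH2:6]1`. Two bonds form, C9-C2 and C6-O8. C9-C6 drops to a single bond, and C2-O8 drops to a single bond as well. The product is a ring of four atoms, with the hydroxyl-bearing carbon next to the carbon that carries the two methyl groups.

From the structures alone, the forecaster reasoned that a ground-state ring closure between two double bonds would be electronically disfavoured. It reasoned that the two new bonds should therefore be made unevenly. The forecaster argued that bonding of O8 to C6 would leave the open centre on C9 between two methyl groups, and it thought that the other end on C2 would be supported by the hydroxyl oxygen. The forecaster judged the alternative worse, since the open centre would then lie on the primary methylene carbon. It therefore expected C6-O8 to change before C9-C2. The forecaster assumed that one bond would have to be nearly complete before the other could begin, so it expected a late transition state and a path in two stages. The barrier was expected to be large, for a disfavoured closure with a weakly electrophilic carbonyl group.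

Two conventions come before the path itself. Throughout, by bond order is meant the Wiberg bond order in the IAO basis. For the energies, unless something else is named, an energy here is an electronic energy at B3LYP-D3(BJ)/def2-SVP in the gas phase, and a barrier is counted from the complex of the two partners.

The place to start is the reactant end of the path, where the question is how the four reacting atoms stand to one another. There, 5% into the stretch of the path in which the bonds change, the electronic energy at B3LYP-D3(BJ)/def2-SVP in the gas phase stands at 37.6 kcal/mol above the complex of the two partners; C9-C2 is 2.23 Å long (bond order 0.07), C6-O8 is 2.24 Å long (0.05).

What to look at next is the middle of the stretch, again with both new contacts side by side. In the calculation, 50% into that stretch the energy stands at 62.4 kcal/mol; C9-C2 is 1.88 Å long (bond order 0.56), C6-O8 is 1.98 Å long (0.47).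

Where does the top of the profile lie between these two ends? The transition state comes at 44% of the stretch of the path in which the bonds change. On its position, the blind forecast that the transition state would be late does not hold: judged by how far the bond changes have come, the transition state is central.

How many stages does the path have? The forecast that the path would run in two stages does not hold: the path has a single stage.

Now the sequence of the two new bonds. C9-C2 is half changed at 44% of the stretch of the path in which the bonds change, and C6-O8 is half changed at 50% of that stretch. The blind forecast that C6-O8 would change before C9-C2 along the path has the numbers leaning against it: they put C9-C2 ahead, though not by enough on every measure for a firm call.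

The height of the climb remains. The path's own level yields a 63.5 kcal/mol barrier in electronic energy above the complex of the two partners at B3LYP-D3(BJ)/def2-SVP in the gas phase. A single-point energy on the same geometries returns a 63.5 kcal/mol barrier in electronic energy above the complex of the two partners at ωB97M-V/def2-TZVP//B3LYP-D3(BJ)/def2-SVP in the gas phase. As to the height, the blind forecast of 45.0 kcal/mol for the barrier in electronic energy above the complex of the two partners at B3LYP-D3(BJ)/def2-SVP in the gas phase came out 18.5 kcal/mol too low.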